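How high is the barrier of this step, when one saddle point can be quoted as several different numbers?

Start with the drawing: `C/[CH:6]=[CH:1]\CC#N.C1CC1[C:9](=[O:4])[O:2][OH:8]>>C[C@H:6]1[C@@H:1](CC#N)[O:8]1.C1CC1[C:9]([OH:4])=[O:2]`. On the alkene, C6 carries a methyl group and C1 a cyanomethyl group, whose cyano group is separated from C1 by one saturated carbon. The peracid has a cyclopropyl ring on C9, and C9 also holds O4 and O2. O2 is joined to O8, and O8 carries H8. Reading the two sides against each other, C6-O8 and C1-O8 form, O8-O2 and O8-H8 break, and H8-O4 forms.

As drawn, from left to right, this step is an epoxidation of an alkene by a peracid (the Prilezhaev reaction).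

From the structures one would expect the methyl group to donate electron density and help. The cyano group should withdraw density and make the alkene somewhat less nucleophilic. The forecaster judged the cyclopropyl group to leave the peracid of ordinary reactivity. The forecaster expected a barrier typical of a mildly deactivated dialkyl alkene. For the energy of the whole step, the forecaster reasoned that a weak oxygen-oxygen bond, a carbon-carbon pi bond and the peracid's oxygen-hydrogen bond would be traded for two strong carbon-oxygen bonds and a new oxygen-hydrogen bond. The new three-membered ring would take part of that gain back, and the forecaster thought substituents would change the result only slightly.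

Before any energy, the convention: the level is ωB97M-V/def2-TZVP//B3LYP-D3(BJ)/def2-SVP in the gas phase, the energies are given in electronic energy and a barrier is counted from the separated molecules, unless something else is named. The calculation finds a 23.0 kcal/mol barrier in electronic energy above the separated molecules at ωB97M-V/def2-TZVP//B3LYP-D3(BJ)/def2-SVP in the gas phase. The blind forecast of 17.0 kcal/mol for the barrier in electronic energy above the separated molecules at ωB97M-V/def2-TZVP//B3LYP-D3(BJ)/def2-SVP in the gas phase turned out 6.0 kcal/mol too low.

Now go through the kinds of energy. Zero-point energy is the vibrational energy that a molecule keeps even at absolute zero. With it comes a 22.6 kcal/mol barrier in electronic energy with zero-point energy above the separated molecules at ωB97M-V/def2-TZVP//B3LYP-D3(BJ)/def2-SVP in the gas phase. Next stands a 22.7 kcal/mol barrier in enthalpy above the separated molecules at ωB97M-V/def2-TZVP//B3LYP-D3(BJ)/def2-SVP in the gas phase. The step to free energy brings a 33.8 kcal/mol barrier in free energy (harmonic, 1 atm) above the separated molecules at ωB97M-V/def2-TZVP//B3LYP-D3(BJ)/def2-SVP in the gas phase. Going from electronic energy to free energy (harmonic, 1 atm) at B3LYP-D3(BJ)/def2-SVP in the gas phase raises the barrier, counted from the separated molecules, by 10.8 kcal/mol. A change of standard state gives a 31.9 kcal/mol barrier in free energy (harmonic, 1 M) above the separated molecules at ωB97M-V/def2-TZVP//B3LYP-D3(BJ)/def2-SVP in the gas phase. The Grimme treatment of the low modes gives a 35.3 kcal/mol barrier in free energy (low modes after Grimme, 1 atm) above the separated molecules at ωB97M-V/def2-TZVP//B3LYP-D3(BJ)/def2-SVP in the gas phase. Both choices at once bring a 33.4 kcal/mol barrier in free energy (low modes after Grimme, 1 M) above the separated molecules at ωB97M-V/def2-TZVP//B3LYP-D3(BJ)/def2-SVP in the gas phase.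

So far every count began at the separated molecules. The reactant end of the path is a minimum of its own, where the two partners sit in a complex. Starting there, the saddle point has a 28.0 kcal/mol barrier in electronic energy above the complex of the two partners at ωB97M-V/def2-TZVP//B3LYP-D3(BJ)/def2-SVP in the gas phase. The same start yields a 28.8 kcal/mol barrier in free energy (harmonic, 1 atm) above the complex of the two partners at ωB97M-V/def2-TZVP//B3LYP-D3(BJ)/def2-SVP in the gas phase.

How far apart do the two zeros lie? Counted from the complex of the two partners the barrier in electronic energy at B3LYP-D3(BJ)/def2-SVP in the gas phase is 7.1 kcal/mol higher than counted from the separated molecules. One caution: in a basis of this size each partner borrows the other's basis functions once the two are close, which lowers the complex and the transition state by a few kcal/mol against the separated molecules (basis-set superposition).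

Where does the step lead? The two sides show a reaction energy of -52.0 kcal/mol in electronic energy between the separate, relaxed molecules of the two sides at ωB97M-V/def2-TZVP//B3LYP-D3(BJ)/def2-SVP in the gas phase. The blind forecast of -55.0 kcal/mol for the reaction energy in electronic energy between the separate, relaxed molecules of the two sides at ωB97M-V/def2-TZVP//B3LYP-D3(BJ)/def2-SVP in the gas phase turned out 3.0 kcal/mol too low. The path has a reaction energy of -56.4 kcal/mol in electronic energy between the minima at the two ends of the path at ωB97M-V/def2-TZVP//B3LYP-D3(BJ)/def2-SVP in the gas phase. The same path also has a reaction energy of -56.4 kcal/mol in electronic energy between the minima at the two ends of the path at B3LYP-D3(BJ)/def2-SVP in the gas phase.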